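In `C[C:5](=[CH2:7])[CH:3]1N[C:1]1(N)[CH2:4]N>>C[C:5]([CH3:7])=[CH:3]N/[C:1](N)=[CH:4]\N`, C1 carries an amino group and C4 carries a second one, and C5, next to the ring carbon C3, carries a methyl group.

The steps of one class all share one pattern of changing bonds between the same elements; in this step a carbon-hydrogen bond forms, a carbon-carbon bond breaks, a carbon-hydrogen bond breaks, two carbon-carbon single bonds become double bonds and a carbon-carbon double bond becomes a single bond; the members are steps that start from one molecule, taken from two public data sets and computed anew. The sorting looks at the changing bonds and at which of them share an atom, at nothing beyond in the molecule; the members hold up to 10 non-hydrogen atoms.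

The reactant is an aziridine with one hydrogen on its nitrogen, and C1 and C3 are its two ring carbons. C1 bears no hydrogen, whereas C3 bears one. The alkene unit on C3 ends in a methylene carbon, C7, double-bonded to C5. C4 is a methylene carbon outside the ring, and H4 is one of its two hydrogens. H4 passes from C4 to C7: the C4-H4 bond breaks and the C7-H4 bond forms. C1-C3 breaks, which opens the three-membered ring at its carbon-carbon edge. C1-C4 rises to a double bond, C5-C3 rises to a double bond, and C7-C5 drops to a single bond. At the saddle point the reacting atoms form a ring of six atoms. The product is an open chain: its nitrogen links C3 and C1 alone, C7 is now a second methyl group on C5, and the amino groups on C1 and C4 stand on the new double bond.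

The geometries come from B3LYP-D3(BJ)/def2-SVP; the barriers, electronic energies in the gas phase, count from the minimum at the reactant end of the path. From M06-2X/def2-TZVP to ωB97M-V/def2-TZVP this step's barrier goes from 57.8 kcal/mol to 58.2 kcal/mol: by +0.4 kcal/mol. The class's own record, 50 steps computed alike: a median move of +1.3 kcal/mol, eight of ten from -0.1 kcal/mol to +2.0 kcal/mol: this step lies inside that span. The class moves by +1.3 kcal/mol in the median, by less than its allowance; on a single step the median may help or not; for a next step of this class computed alike, add the class's median to its barrier at M06-2X/def2-TZVP and allow 1.4 kcal/mol either way for the barrier at ωB97M-V/def2-TZVP: the sum lay that near in eight of ten or more of the steps counted. Taken as it is, this step's barrier at M06-2X/def2-TZVP misses the one at ωB97M-V/def2-TZVP by 0.4 kcal/mol; with the median added it reads 59.1 kcal/mol and misses by 0.9 kcal/mol: within the allowance; here the barrier at M06-2X/def2-TZVP taken as it is lies nearer than the sum. This step belongs to the 50 steps counted.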